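The question is what the step `C=[N:5][C:8](C)(C)C.N[CH:9]=[O:1]>>C=[N:5][CH:9](N)[O:1][C:8](C)(C)C` does to its bonds, what its barrier comes to in two kinds of calculation, and what to allow for on a next step of its class.

On the left, the imine `C=[N:5][C:8](C)(C)C` carries two groups on N5: a methylene end, attached by the double bond, and a tert-butyl group, attached through C8, which bears three methyl groups. In formamide, `N[CH:9]=[O:1]`, the carbon C9 carries a hydrogen, an amino group and a double bond to O1. The step joins these two molecules.

The steps of its class are taken from two public data sets and computed anew: those in which the same pattern of bonds between the same elements forms, breaks and changes in order.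

Four bonds are involved in this step. N5-C9 forms, and C8-O1 forms. C8-N5 breaks. C9-O1 drops to a single bond. Two bonds therefore form, one breaks, and one changes from double to single. The tert-butyl group passes as a unit from nitrogen to oxygen, and its three methyl groups play no part in the bond changes. Every hydrogen stays on the atom that carries it as drawn, including those of the amino group. At the saddle point the reacting atoms N5, C9, O1 and C8 form a ring of four atoms.

The product `C=[N:5][CH:9](N)[O:1][C:8](C)(C)C` is new in its bonds N5-C9 and C8-O1. C9 now bears four neighbours: N5, O1, the amino group and its hydrogen. O1 now bears the tert-butyl group, and N5 bears C9 in place of C8, with its double bond to the methylene end intact.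

Electronic energies in the gas phase, barriers from the separated molecules; both levels on geometries from B3LYP-D3(BJ)/def2-SVP. From B3LYP/def2-SVP to B3LYP-D3(BJ)/def2-SVP this step's barrier goes from 74.8 kcal/mol to 69.1 kcal/mol: by -5.7 kcal/mol. Among the 121 steps of its class computed alike the median move is -5.4 kcal/mol; between -7.3 kcal/mol and -4.1 kcal/mol lie eight of ten: this step lies inside that span. What to allow for on a next step of this class computed alike: 1.9 kcal/mol around the barrier at B3LYP/def2-SVP with the class's median added, as in eight of ten or more of these steps. For this step the sum is 69.4 kcal/mol and the barrier at B3LYP-D3(BJ)/def2-SVP 69.1 kcal/mol: 0.3 kcal/mol apart, within the allowance; with nothing added the two barriers lie 5.7 kcal/mol apart; this step is one of the 121 steps counted.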